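Exam question: follow the step `CC(=O)N[c:3]1[cH:9][cH:11][c:5]([O:10][CH2:2][CH:4]=[CH2:1])[cH:13][cH:6]1>>CC(=O)N[C:3]1=[CH:9][C@@H:11]([CH2:1][CH:4]=[CH2:2])[C:5](=[O:10])[CH:13]=[CH:6]1` from the reactant end of its path to the product end, and say how the bonds change and how high the barrier stands.

The ether oxygen O10 sits on ring carbon C5 and carries the allyl chain through its methylene carbon C2. C2 is bonded to C4, and C4 is double-bonded to the terminal carbon C1. Ring carbon C11 stands next to C5 and bears one hydrogen. The acetamido group sits on C3, para to C5 and two ring bonds from C11. As drawn, C11-C1 forms and O10-C2 breaks. C5-O10 rises to a double bond, C2-C4 rises to a double bond and C4-C1 drops to a single bond. In the ring, C9-C3 and C6-C13 each rise to a double bond, while C11-C9, C11-C5, C5-C13 and C3-C6 each drop to a single bond. C11 ends up tetrahedral with the allyl chain on it, and C5 is a ketone carbon.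

As drawn, from left to right, this step is a Claisen-type [3,3]-sigmatropic rearrangement of an allyl vinyl or allyl aryl ether, sulfide or amine.

The forecaster reasoned that the ring would be dearomatized in this step. It expected this loss to push the barrier up. The forecaster expected only a small effect from the acetamido group on C3. The forecaster reasoned that O10-C2 would change earlier than C11-C1. It reasoned that oxygen would be a good leaving partner, and that the forming bond would involve a ring carbon that had to be dearomatized. The forecaster judged that the transition state would lie central. It expected one concerted stage through one transition state, with no intermediate.

In the calculation the transition state has the chair shape. Throughout, the level is B3LYP-D3(BJ)/def2-SVP in the gas phase, the energies are given in electronic energy and a barrier is counted from the minimum at the reactant end of the path, unless something else is named. For the bonds, bond orders are Wiberg bond orders in the IAO basis and charges are IAO charges.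

The pair to watch along the path is C11-C1 and O10-C2. 26% into the stretch of the path in which the bonds change, the electronic energy at B3LYP-D3(BJ)/def2-SVP in the gas phase stands at 25.7 kcal/mol above the minimum at the reactant end of the path; C11-C1 is 2.47 Å long (bond order 0.12), O10-C2 is 1.81 Å long (0.64).

Do the two bonds change together or one after the other? O10-C2 reaches half of its change at 38% of the stretch of the path in which the bonds change, and C11-C1 reaches half of its change at 63% of that stretch. The blind forecast that O10-C2 would change before C11-C1 along the path holds: along the path C11-C1 lags behind O10-C2. On the form of the path, the forecast that the path would run in one stage holds: along the path the bonds change in one stage.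

Where does the transition state lie? The transition state is reached at 54% of the stretch of the path in which the bonds change. The blind forecast that the transition state would be central holds: judged by how far the bond changes have come at the transition state, 54% on average (under 40% early, over 60% late), the transition state is central; the per cent of the stretch says where it lies on the way, which is another measure.

How high is the barrier? The calculation gives a barrier of 38.9 kcal/mol in electronic energy above the minimum at the reactant end of the path at ωB97M-V/def2-TZVP//B3LYP-D3(BJ)/def2-SVP in the gas phase and a barrier of 33.0 kcal/mol in electronic energy above the minimum at the reactant end of the path at B3LYP-D3(BJ)/def2-SVP in the gas phase. The blind forecast of 33.0 kcal/mol for the barrier in electronic energy above the minimum at the reactant end of the path at B3LYP-D3(BJ)/def2-SVP in the gas phase turned out exactly right, which counts as a hit.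

The atoms to read at the transition state are C11, C1, O10 and C2: 54% into the stretch of the path in which the bonds change, the electronic energy at B3LYP-D3(BJ)/def2-SVP in the gas phase stands at 33.0 kcal/mol above the minimum at the reactant end of the path; C11-C1 is 2.22 Å long (bond order 0.36), O10-C2 is 2.15 Å long (0.28).

The point at 54% of that stretch is not the path's end: its energy stands 21.2 kcal/mol above the minimum at the product end of the path. The step carries a reaction energy of 11.8 kcal/mol in electronic energy between the minima at the two ends of the path at B3LYP-D3(BJ)/def2-SVP in the gas phase.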